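Student: What happens when `CCOCC=O` falls apart into three molecules in a single step, and how high is the climb?

Let us start where a forecaster started who saw only the drawn structures. The forecaster pictured a single cyclic shuffle of bonds that leaves three closed-shell fragments. You can read the changes off the labelled reaction, `C[CH2:6][O:5][CH2:9][CH:4]=[O:2]>>[O+:2]#[C-:4].C[CH3:6].[O:5]=[CH2:9]`. C4-H4 breaks, C9-C4 breaks, C6-O5 breaks, and C6-H4 forms. C4 leaves with O2 as carbon monoxide, `[C-:4]#[O+:2]`. O5 keeps C9 and ends as formaldehyde, `C=O`. C6 takes up H4 and ends as ethane, `CC`.

The forecaster reasoned that the ring of reacting atoms was a small one, and it thought that such a ring would be awkward for a hydrogen to cross. In the forecaster's view the aldehyde hydrogen should come away easily, and carbon monoxide should be a good fragment to release. Against that, the forecaster argued that the bond between the ethyl carbon and the ether oxygen should be hard to break. It reasoned that the hydrogen would pass from one carbon to another without a gradient of polarity to help it. The forecaster concluded that several sigma bonds would have to break while the products gave back only weak stabilisation, and it expected a very demanding climb for the gas phase. For the geometry, the forecaster expected the hydrogen to be about midway between its two carbons. It also expected the bond that releases carbon monoxide to be stretched a good way toward rupture. With making and breaking both partly done, the forecaster judged that the saddle point would be central.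

Now to the calculation, beginning with geometry. The optimised saddle point has five of the six named atoms in a ring, with O2 outside it, and it has a single imaginary frequency of 741i cm-1. Take the travelling hydrogen. On the side that it leaves, the structure has C4-H4 measuring 1.12 Å at the reactant end of the path and then C4-H4 measuring 1.25 Å at the transition state. On the side that it approaches, the saddle point shows C6-H4 measuring 1.52 Å. The forecast of 1.45 Å for C6-H4 came out 0.07 Å too short, which counts as a hit.

Next comes the carbon-carbon bond that sets carbon monoxide free. The calculation finds C9-C4 measuring 1.52 Å at the reactant end of the path and C9-C4 measuring 1.61 Å at the transition state. For this distance, the forecast of 2.05 Å for C9-C4 came out 0.44 Å too long.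

The ether bond to the ethyl group is the remaining one of the four. Here the structures show C6-O5 measuring 1.42 Å at the reactant end of the path and C6-O5 measuring 2.21 Å at the transition state.

Then the energy, which needs a convention: unless something else is named, an energy here is an electronic energy at ωB97M-V/def2-TZVP on geometries from B3LYP-D3(BJ)/def2-SVP in the gas phase, and a barrier is counted from the minimum at the reactant end of the path. The climb comes out as a 77.1 kcal/mol barrier in electronic energy above the minimum at the reactant end of the path at ωB97M-V/def2-TZVP//B3LYP-D3(BJ)/def2-SVP in the gas phase. The blind forecast of 78.0 kcal/mol for the barrier in electronic energy above the minimum at the reactant end of the path at ωB97M-V/def2-TZVP//B3LYP-D3(BJ)/def2-SVP in the gas phase came out 0.9 kcal/mol too high, which counts as a hit.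

What does the saddle point look like in terms of bonding? A word on the terms: charges are IAO charges and bond orders are Wiberg bond orders in the IAO basis, at B3LYP-D3(BJ)/def2-SVP. Among the breaking bonds, C6-O5 stands at 60% of its change in bond order at the transition state, while C9-C4 stands at 17% of its change in bond order. For the hydrogen, C6-H4 stands at 34% of its change in bond order, and C4-H4 stands at 33% of its change in bond order. On average the four forming and breaking bonds stand at 36% of their change in bond order. On where that places the saddle point along the path, the blind forecast that the transition state would be central does not hold: the saddle point is early.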